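Take the bromo member as drawn: `Br/[CH:5]=[CH:3]/[CH:6]=[CH2:2].Fc1c(F)c(F)c(C[CH:8]=[O:4])c(F)c1F>>Fc1c(F)c(F)c(C[C@H:8]2[CH2:2][CH:6]=[CH:3][C@@H:5](Br)[O:4]2)c(F)c1F`. The bromine sits on C5, one end of the diene. The other end, C2, is a bare methylene. The aldehyde carbon C8 carries a methylene linked to a pentafluorophenyl ring, and its oxygen is O4. The trifluoromethyl member, `[CH2:2]=[CH:6]/[CH:3]=[CH:5]/C(F)(F)F` with the same aldehyde, puts a trifluoromethyl group on C5 in place of the bromine. So the one change sits directly on an atom that gains a bond. Two bonds form, C2-C8 and C5-O4, and a six-membered ring closes. C6-C3 rises to a double bond, while C2-C6 drops to a single bond, C3-C5 drops to a single bond and C8-O4 drops to a single bond.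

The forecaster reasoned that the aldehyde would be the electrophile and the diene the nucleophile. The forecaster pictured positive charge gathering on C5 as O4 came in. The forecaster reasoned that the lone pairs of bromine could support such a carbon. A trifluoromethyl group would have no lone pair to give back, and it should also make C2 a weaker nucleophile. The forecaster expected the bromo diene to have the lower barrier and put a figure on the gap.

Unless something else is named, an energy here is an electronic energy at ωB97M-V/def2-TZVP on geometries from B3LYP-D3(BJ)/def2-SVP in the gas phase and a barrier is counted from the separated molecules. The blind forecast that the bromo member would have the lower barrier holds: the barrier in electronic energy above the separated molecules at ωB97M-V/def2-TZVP//B3LYP-D3(BJ)/def2-SVP in the gas phase for the trifluoromethyl member, 25.2 kcal/mol, is higher than that for the bromo member, 22.9 kcal/mol. As for the size of the gap, the blind forecast of 3.0 kcal/mol for the gap by which the bromo member would lie below the other, both barriers taken in electronic energy above the separated molecules at ωB97M-V/def2-TZVP//B3LYP-D3(BJ)/def2-SVP in the gas phase, came out 0.7 kcal/mol too large, which counts as a hit. In the calculation, the barrier in electronic energy above the separated molecules at ωB97M-V/def2-TZVP//B3LYP-D3(BJ)/def2-SVP in the gas phase of the trifluoromethyl member lies 2.3 kcal/mol above that of the bromo member.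

Now to the two endo transition states, each with the reacting atoms in a ring of six atoms. The charges are IAO charges and the bond orders are of Wiberg's kind, in the IAO basis, at B3LYP-D3(BJ)/def2-SVP. The group stands on C5, and there the charge on C5 at the transition state of the bromo member, -0.08 e, is more negative than that at the transition state of the trifluoromethyl member, -0.05 e. The partner of that carbon in the new carbon-oxygen bond is O4, where the charge on O4 at the transition state of the trifluoromethyl member, -0.44 e, is more positive than that at the transition state of the bromo member, -0.47 e. At the other new bond, C2-C8, the two members are about the same in the mean share of their change in bond order that the two forming bonds have made, the charge on C2 and the charge on C8, all at the transition state. Within the bromo member, the two new bonds can be set side by side: at the transition state of the bromo member, C2-C8 is further along than C5-O4. How evenly do the two new bonds change in each member? The synchronicity at the transition state of the bromo member, 0.68, is smaller than that at the transition state of the trifluoromethyl member, 0.84.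

With the ring closed, at the far end of the step, the reaction energy in electronic energy between the separate, relaxed molecules of the two sides at ωB97M-V/def2-TZVP//B3LYP-D3(BJ)/def2-SVP in the gas phase for the bromo member, -31.8 kcal/mol, is lower than that for the trifluoromethyl member, -29.3 kcal/mol. Finally, for the reader to set beside the first pair of barriers, the barrier in electronic energy above the separated molecules at B3LYP-D3(BJ)/def2-SVP in the gas phase for the trifluoromethyl member, 17.6 kcal/mol, is higher than that for the bromo member, 16.2 kcal/mol.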